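Start with the drawing: `C/[N+:9]([CH2-:2])=[CH:8]/C.COC[CH:7]=[CH2:6]>>COC[C@H:7]1[C@@H:8](C)[N:9](C)[CH2:2][CH2:6]1`. N9 carries a methyl group and the positive charge, C8 next to it carries a methyl group, and C2 is a methylene end with the negative charge. On the alkene, C7 carries the methoxymethyl group and C6 is a methylene end. As drawn, from left to right, this step is a 1,3-dipolar cycloaddition of an azomethine ylide to an alkene. Partner A is `[CH2-:2]/[N+:9](C)=[CH:8]\C`, which bears C2, C8 and N9, and partner B is `[CH2:6]=[CH:7]COC`, which bears C6 and C7.

Two bonds form, C8-C7 and C2-C6, and a ring of five atoms closes through N9. C8-N9 drops to a single bond, and C7-C6 drops to a single bond. The methyl group on C8 and the methoxymethyl group on C7 end up on adjacent ring atoms. Open questions: how far has each new bond come at the saddle point, which partner hands over electrons, and how high is the climb?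

This is the exo transition state. The optimised structure has 2.48 Å for C8-C7 and 2.46 Å for C2-C6 at the transition state. The finished ring has a C8-C7 distance of 1.56 Å at the product end of the path and a C2-C6 distance of 1.56 Å. Now for progress: the bond orders are of Wiberg's kind, in the IAO basis and the charges are IAO charges, at B3LYP-D3(BJ)/def2-SVP. The new bonds show a C8-C7 bond order of 0.25 at the transition state and a C2-C6 bond order of 0.28. The two drawn double bonds stand at a C8-N9 bond order of 1.31 and a C7-C6 bond order of 1.64. On average the two forming bonds stand at 24% of their change in bond order, and at the transition state, C2-C6 and C8-C7 are about equally far along. Placing it on the path, the transition state is early, and the path runs in one stage.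

Which way does charge move? Partner A has given up 0.16 e of charge at the transition state, and partner B has taken up 0.16 e of charge at the transition state.

On to energies. Unless the sentence names something else, read every energy as free energy (harmonic, 1 M) at ωB97M-V/def2-TZVP on geometries from B3LYP-D3(BJ)/def2-SVP in the gas phase and every barrier as measured from the separated molecules. For the frontier orbitals, the gap from the HOMO of partner A to the LUMO of partner B at B3LYP-D3(BJ)/def2-SVP, 4.1 eV, is smaller than the gap from the HOMO of partner B to the LUMO of partner A at B3LYP-D3(BJ)/def2-SVP, 7.2 eV. What does it cost to bend each partner into shape? Here the electronic distortion energy of partner B at B3LYP-D3(BJ)/def2-SVP in the gas phase, 5.8 kcal/mol, is smaller than that of partner A, 8.0 kcal/mol. Against that cost stands an electronic interaction energy of -15.9 kcal/mol between the two distorted partners at the transition state at B3LYP-D3(BJ)/def2-SVP in the gas phase.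

How high is the climb? The calculation gives a barrier of 14.9 kcal/mol in free energy (harmonic, 1 M) above the separated molecules at ωB97M-V/def2-TZVP//B3LYP-D3(BJ)/def2-SVP in the gas phase. Where does the step end? The computed profile closes with a -52.6 kcal/mol reaction energy in free energy (harmonic, 1 M) between the separate, relaxed molecules of the two sides at ωB97M-V/def2-TZVP//B3LYP-D3(BJ)/def2-SVP in the gas phase.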